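`CC(C)(C1CC1)[C:1]#[CH:4].Cl[B:8](Cl)[Cl:9]`

Notes to self: one saddle point, several numbers called the barrier.

Start with the drawing. C1 is the inner alkyne carbon; its neighbour is a quaternary carbon that bears two methyl groups and a cyclopropyl ring. C4 is the terminal alkyne carbon and keeps its one hydrogen. The other molecule is a boron with three chlorines on it, B8 being the boron and Cl9 the chlorine that moves. The whole step as drawn: `CC(C)(C1CC1)[C:1]#[CH:4].Cl[B:8](Cl)[Cl:9]>>CC(C)(C1CC1)/[C:1](=[CH:4]/[Cl:9])[B:8](Cl)Cl`. Reading the two sides against each other, C1-B8 forms, C4-Cl9 forms and B8-Cl9 breaks, while C1-C4 is a triple bond on the left and a double bond on the right. The step drawn here, read from left to right, is a haloboration of an alkyne, boron and the halogen adding to one side over four centres.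

Open questions for later me: how high is the saddle point above the starting molecules, how much does that number depend on the kind of energy, and how much on where the count starts?

Here the level is ωB97M-V/def2-TZVP//B3LYP-D3(BJ)/def2-SVP in the gas phase, energies are told in electronic energy and a barrier is measured from the separated molecules, save where something else is named. Electronic energy is the plain starting place, and in it the calculation finds a barrier that comes to 18.8 kcal/mol above the separated molecules, in electronic energy at ωB97M-V/def2-TZVP//B3LYP-D3(BJ)/def2-SVP in the gas phase.

Now the kinds, one at a time. With zero-point energy the same saddle point has a barrier that comes to 19.4 kcal/mol above the separated molecules, in electronic energy with zero-point energy at ωB97M-V/def2-TZVP//B3LYP-D3(BJ)/def2-SVP in the gas phase. Enthalpy is the next kind along, and the step comes out with a barrier that comes to 19.0 kcal/mol above the separated molecules, in enthalpy at ωB97M-V/def2-TZVP//B3LYP-D3(BJ)/def2-SVP in the gas phase. Free energy is the next stop, and there the step has a barrier that comes to 31.7 kcal/mol above the separated molecules, in free energy (harmonic, 1 atm) at ωB97M-V/def2-TZVP//B3LYP-D3(BJ)/def2-SVP in the gas phase. The treatment of low modes is a further choice inside free energy, and the computed value is a barrier that comes to 32.5 kcal/mol above the separated molecules, in free energy (low modes after Grimme, 1 atm) at ωB97M-V/def2-TZVP//B3LYP-D3(BJ)/def2-SVP in the gas phase.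

A standard state is the reference concentration or pressure at which each species is counted in a free energy; for dissolved molecules it is a fixed concentration in place of a fixed gas pressure. Both treatments of the low modes can be put on that footing. The harmonic treatment then gives a barrier that comes to 29.8 kcal/mol above the separated molecules, in free energy (harmonic, 1 M) at ωB97M-V/def2-TZVP//B3LYP-D3(BJ)/def2-SVP in the gas phase. The Grimme treatment gives a barrier that comes to 30.6 kcal/mol above the separated molecules, in free energy (low modes after Grimme, 1 M) at ωB97M-V/def2-TZVP//B3LYP-D3(BJ)/def2-SVP in the gas phase.

Now the zero of the count. Counted from the complex, the saddle point has a barrier that comes to 23.1 kcal/mol above the complex of the two partners, in electronic energy at ωB97M-V/def2-TZVP//B3LYP-D3(BJ)/def2-SVP in the gas phase. In free energy the same zero yields a barrier that comes to 26.2 kcal/mol above the complex of the two partners, in free energy (harmonic, 1 atm) at ωB97M-V/def2-TZVP//B3LYP-D3(BJ)/def2-SVP in the gas phase.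

How far apart do the two zeros lie? Counted from the complex of the two partners the barrier in electronic energy at B3LYP-D3(BJ)/def2-SVP in the gas phase is 6.8 kcal/mol higher than counted from the separated molecules. The depth of the complex is no sharp number here: in a double-zeta basis close partners borrow each other's basis functions, and that lowers both the complex and the transition state by a few kcal/mol against the separated molecules.

That leaves where the step leads. The step has a reaction energy that comes to -10.0 kcal/mol between the minima at the two ends of the path, in electronic energy at B3LYP-D3(BJ)/def2-SVP in the gas phase. It has a reaction energy that comes to -8.4 kcal/mol between the minima at the two ends of the path, in electronic energy at ωB97M-V/def2-TZVP//B3LYP-D3(BJ)/def2-SVP in the gas phase.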